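`C[C:1](=O)[NH:2]O[C:6](C)=[CH2:8]`

Which bonds have to be made and broken among C1, N2, C6 and C8? Here is the reaction as drawn: `C[C:1](=O)[NH:2]O[C:6](C)=[CH2:8]>>C[C:1](=O)[CH2:8][C@:6]1(C)O[NH:2]1`. The bonds that change in this step: a carbon-carbon bond forms, a carbon-nitrogen bond forms, a carbon-nitrogen bond breaks and a carbon-carbon double bond becomes a single bond; the members of its class, steps that start from one molecule, drawn from two public data sets and recomputed here, share this pattern. For the class it counts which bonds change and which of them share an atom, nothing else in the molecule; no member has more than 10 non-hydrogen atoms.

Start with what you have in hand. The reactant is a single open-chain molecule. C1 is the carbonyl carbon of an acetyl group, bonded to its methyl group, its carbonyl oxygen and N2. N2 bears one hydrogen and an oxygen atom, and that oxygen links it to C6. C6 bears a methyl group and is doubly bonded to C8, a terminal methylene carbon. What has to happen? N2-C1 breaks, and C1 takes C8 as its new partner: C1-C8 forms. N2 gets C6 as its new partner: N2-C6 forms. C6-C8 drops to a single bond. Where do the reacting atoms stand at the transition state? C1, N2, C6 and C8 form a ring of four atoms there. And what is new in the product? A three-membered ring of C6, N2 and the oxygen, with C8 now a methylene bridge between that ring and the carbonyl carbon C1. C6 now bears four different groups, and the product is drawn with one configuration at that centre.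

Both barriers count from the minimum at the reactant end of the path, at B3LYP-D3(BJ)/def2-SVP in the gas phase, with geometries and harmonic frequencies of that level; in this class one molecule passes through the saddle point. A barrier with zero-point energy is the electronic barrier plus the change in the energy that vibrations retain at absolute zero. For this step the calculation gives 71.0 kcal/mol in electronic energy and 69.1 kcal/mol with zero-point energy: its correction is -1.9 kcal/mol. 180 steps of the class are counted: their median correction is -2.0 kcal/mol, and four of five run from -3.8 kcal/mol to -1.2 kcal/mol; this step's correction lies inside that range. With 2.0 kcal/mol taken off, the electronic barrier met the barrier with zero-point energy within 1.8 kcal/mol in at least four of five counted steps; the same serves for a further step of the class. Applied here the rule yields 69.0 kcal/mol, the calculation 69.1 kcal/mol; that leaves 0.1 kcal/mol, which is inside the margin.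

How often such an estimate holds was counted on some computed cases of the class; for further cases it may hold less often.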